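We begin at the board with the drawing: `C/[CH:4]=[C:3](/C)[O:9][B:7](C)C.FC(F)[CH:2]=[O:6]>>C[C@H:4]([C:3](C)=[O:9])[C@@H:2](C(F)F)[O:6][B:7](C)C`. On the left, C4 carries a methyl group and a hydrogen and is double-bonded to C3. C3 carries a second methyl group and O9, and O9 is bonded to B7, which holds two methyl groups of its own. In the other molecule, C2 carries a hydrogen and a difluoromethyl group and is double-bonded to O6. Reading across the arrow, two bonds form, C4-C2 and B7-O6, and one breaks, O9-B7. C3-O9 rises to a double bond, while C4-C3 and O6-C2 each drop to a single bond. As drawn, from left to right, this step is an aldol addition of a boron enolate to an aldehyde over a ring of six in which boron passes from the enolate's oxygen to the aldehyde's. At the saddle point, the six reacting atoms of that ring lie roughly as in a boat.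

How high is that saddle point above the two separated molecules? And which of several correct numbers do we call the barrier? We fix our terms: here the level is ωB97M-V/def2-TZVP//B3LYP-D3(BJ)/def2-SVP in the gas phase, energies are told in electronic energy and a barrier is measured from the separated molecules, save where something else is named. The calculation gives the step a 10.5 kcal/mol barrier in electronic energy above the separated molecules at ωB97M-V/def2-TZVP//B3LYP-D3(BJ)/def2-SVP in the gas phase. With the zero-point term included, we have a 12.7 kcal/mol barrier in electronic energy with zero-point energy above the separated molecules at ωB97M-V/def2-TZVP//B3LYP-D3(BJ)/def2-SVP in the gas phase. Enthalpy comes next, as an 11.4 kcal/mol barrier in enthalpy above the separated molecules at ωB97M-V/def2-TZVP//B3LYP-D3(BJ)/def2-SVP in the gas phase. Put as a shift, at B3LYP-D3(BJ)/def2-SVP in the gas phase, enthalpy in place of electronic energy moves the barrier, counted from the separated molecules, by 0.9 kcal/mol: the two values count as about the same. On to free energy, where the step has a 28.1 kcal/mol barrier in free energy (harmonic, 1 atm) above the separated molecules at ωB97M-V/def2-TZVP//B3LYP-D3(BJ)/def2-SVP in the gas phase. Counted as a shift, at B3LYP-D3(BJ)/def2-SVP in the gas phase, free energy (harmonic, 1 atm) in place of electronic energy raises the barrier, counted from the separated molecules, by 17.6 kcal/mol.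

The treatment of low modes after Grimme places each vibration's entropy between that of a harmonic oscillator and that of a free rotor, the softer the vibration the closer to the rotor, and leaves zero-point energy and enthalpy harmonic. With that treatment, the step has a 27.8 kcal/mol barrier in free energy (low modes after Grimme, 1 atm) above the separated molecules at ωB97M-V/def2-TZVP//B3LYP-D3(BJ)/def2-SVP in the gas phase. Now we change the standard state, and the harmonic treatment gives a 26.2 kcal/mol barrier in free energy (harmonic, 1 M) above the separated molecules at ωB97M-V/def2-TZVP//B3LYP-D3(BJ)/def2-SVP in the gas phase. In that same standard state, the low-mode treatment gives a 25.9 kcal/mol barrier in free energy (low modes after Grimme, 1 M) above the separated molecules at ωB97M-V/def2-TZVP//B3LYP-D3(BJ)/def2-SVP in the gas phase.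

Where does the step lead? The step has a -25.5 kcal/mol reaction energy in electronic energy between the minima at the two ends of the path at B3LYP-D3(BJ)/def2-SVP in the gas phase. It also has a -27.6 kcal/mol reaction energy in electronic energy between the minima at the two ends of the path at ωB97M-V/def2-TZVP//B3LYP-D3(BJ)/def2-SVP in the gas phase.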